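`CO[C:8]1=[CH:1][C:6](=O)[C@@H:5]1C[Si](C)(C)C`

A methoxy group sits on C8, a carbonyl oxygen on C6 and a trimethylsilylmethyl group on C5: `CO[C:8]1=[CH:1][C:6](=O)[C@@H:5]1C[Si](C)(C)C>>CO/[C:8]([CH:1]=[C:6]=O)=[CH:5]\C[Si](C)(C)C`. The structure on the left has a four-membered ring. Its one drawn double bond joins C8 and C1, and C1 carries a single hydrogen. C6 is bonded to C1, to C5 and to the oxygen. C5 carries a hydrogen and the methylene of the silicon-bearing side group.

Which bonds must change to get from the left side to the right? C6-C5 breaks. C6-C1 rises to a double bond, C8-C5 rises to a double bond, and C1-C8 drops to a single bond. One ring bond breaks, so the open chain keeps the four ring carbons in the order C5, C8, C1, C6. The methoxy group stays on C8 and the side group stays on C5. On the right, C6 is bonded to C1 and the oxygen alone.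

The step drawn here, read from left to right, is an electrocyclic ring opening of a cyclobutenone to a vinylketene.

What can be foreseen from these groups? The forecaster reasoned that the lone pair of the methoxy group would cut the cost of stretching C5-C6. The forecaster argued that C6 would become a ketene carbon taking up electron density, while C5 would gain partial positive character. It reasoned that the silicon one carbon away from C5 would help to carry that positive character. Both groups were thought to bring the barrier below that of the bare ring. The forecaster concluded that this lowering would be moderate. The forecaster assumed a single passage over one transition state with no intermediate. The forecaster expected that state to lie near the midpoint of the path, with C5-C6 partly broken and the new conjugation partly developed.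

Now the path itself, walked from the reactant end. The level is B3LYP-D3(BJ)/def2-SVP in the gas phase and the energies are given in electronic energy, unless something else is named; a barrier is counted from the minimum at the reactant end of the path. The charges are IAO charges and the bond orders are of Wiberg's kind, in the IAO basis. The bond to watch throughout is the one that breaks, C6-C5. On the computed path, 26% into the stretch of the path in which the bonds change, the electronic energy at B3LYP-D3(BJ)/def2-SVP in the gas phase stands at 15.2 kcal/mol above the minimum at the reactant end of the path; C6-C5 is 1.83 Å long (bond order 0.73).

Where does the transition state lie, and what does the breaking bond look like there? The transition state lies at 53% of the stretch of the path in which the bonds change. At that saddle point, 53% into the stretch of the path in which the bonds change, the electronic energy at B3LYP-D3(BJ)/def2-SVP in the gas phase stands at 21.9 kcal/mol above the minimum at the reactant end of the path; C6-C5 is 2.14 Å long (bond order 0.41). The blind forecast that the transition state would be central holds: judged by how far the bond changes have come, the transition state is central.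

How high is this saddle point? The calculation gives a 21.9 kcal/mol barrier in electronic energy above the minimum at the reactant end of the path at B3LYP-D3(BJ)/def2-SVP in the gas phase. Beside it stands a 25.9 kcal/mol barrier in electronic energy above the minimum at the reactant end of the path at ωB97M-V/def2-TZVP//B3LYP-D3(BJ)/def2-SVP in the gas phase. The blind forecast of 27.0 kcal/mol for the barrier in electronic energy above the minimum at the reactant end of the path at B3LYP-D3(BJ)/def2-SVP in the gas phase came out 5.1 kcal/mol too high.

Beyond the saddle point, the same bond is again the thing to look at, this time close to where the stretch of bond change closes. Here, 97% into the stretch of the path in which the bonds change, the electronic energy at B3LYP-D3(BJ)/def2-SVP in the gas phase stands at 12.4 kcal/mol above the minimum at the reactant end of the path; C6-C5 is 2.58 Å long (bond order 0.09).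

The point at 97% of that stretch is not the path's end: its energy stands 7.6 kcal/mol above the minimum at the product end of the path. The step as a whole has a reaction energy in electronic energy between the minima at the two ends of the path at B3LYP-D3(BJ)/def2-SVP in the gas phase that comes to 4.8 kcal/mol.

And what is the course of the bonds over the whole path? The blind forecast that the path would run in one stage holds: along the path the bonds change in one stage.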